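Take the reactant `C[C@@H:4]1[CH:5]=[C:3](F)[CH2:8][C:2](=O)[O:9]1` as drawn and walk round its ring with me. Start at C4: it carries a methyl group and one hydrogen, and it is joined to the ring oxygen O9. Next to it, C5 carries one hydrogen and shares the ring's double bond with C3, and C3 bears the fluorine. Go on and you reach C8, a methylene group, and then C2, the carbonyl carbon, which closes the ring through O9. The ring has six members, and one of them is oxygen.

What comes out on the right of the arrow? C2 leaves with both of its oxygen atoms as carbon dioxide, `O=C=O`. The four remaining ring carbons stay in one chain, the diene `C/[CH:4]=[CH:5]\[C:3](F)=[CH2:8]`, with the methyl group still on C4 and the fluorine still on C3.

As drawn, from left to right, this step is a retro-hetero-Diels-Alder loss of carbon dioxide from a 3,6-dihydro-2-pyranone to a diene.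

Which bonds have to change? You can read all of them off the drawing. C8-C2 breaks, and C4-O9 breaks. C8-C3 rises to a double bond, which gives the diene its methylene end. C5-C4 rises to a double bond as well, and C3-C5 drops to a single bond, between the two new double bonds. In the departing molecule, O9-C2 rises to a double bond.

That leaves three open questions for you. How high is the transition state? Where on the path does it lie? And do C8-C2 and C4-O9 break together or one after the other?

You need two conventions before any numbers appear. The level is B3LYP-D3(BJ)/def2-SVP in the gas phase and the energies are given in electronic energy, unless something else is named; a barrier is counted from the minimum at the reactant end of the path. Also, by bond order is meant the Wiberg bond order in the IAO basis.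

Now follow the reaction from the reactant end. Put your eye on the two ring bonds that break, the one at the carbonyl carbon and the one at the ring oxygen. At 27% of the stretch of the path in which the bonds change the electronic energy at B3LYP-D3(BJ)/def2-SVP in the gas phase is 29.0 kcal/mol above the minimum at the reactant end of the path, with C8-C2 at 1.57 Å (bond order 0.88), C4-O9 at 1.93 Å (0.60).

How high does the climb go? The calculation gives a 39.5 kcal/mol barrier in electronic energy above the minimum at the reactant end of the path at B3LYP-D3(BJ)/def2-SVP in the gas phase. Right beside it stands a 45.6 kcal/mol barrier in electronic energy above the minimum at the reactant end of the path at ωB97M-V/def2-TZVP//B3LYP-D3(BJ)/def2-SVP in the gas phase.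

And where is that summit? The transition state comes at 54% of the stretch of the path in which the bonds change, and judged by how far the bond changes have come, the transition state is central. Is there any resting place on the way? The path has a single stage.

Now back to your two ring bonds. Do they go together? Along the path C8-C2 lags behind C4-O9. You can put a place on each of them: C4-O9 reaches half of its change at 39% of the stretch of the path in which the bonds change, and C8-C2 reaches half of its change at 63% of that stretch.

Cross the summit and look at the same two ring bonds once more, the pair you have been watching from the start. At 97% of the stretch of the path in which the bonds change the electronic energy at B3LYP-D3(BJ)/def2-SVP in the gas phase is 19.1 kcal/mol above the minimum at the reactant end of the path, with C8-C2 at 2.32 Å (bond order 0.10), C4-O9 at 2.55 Å (0.01). At 97% of that stretch the path is not yet at its end: the energy there lies 19.2 kcal/mol above the minimum at the product end of the path. The step has a reaction energy of -0.1 kcal/mol in electronic energy between the minima at the two ends of the path at B3LYP-D3(BJ)/def2-SVP in the gas phase.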